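`CCC(=O)[N-:4][N+:1](C)=[CH2:7].CS[C:8]#[CH:3]>>CCC(=O)[N:4]1[N:1](C)[CH2:7][C:8](SC)=[CH:3]1`

`CCC(=O)[N-:4][N+:1](C)=[CH2:7].C[C:8]#[CH:3]>>CCC(=O)[N:4]1[N:1](C)[CH2:7][C:8](C)=[CH:3]1`

One class holds both reactions shown: taken from left to right as drawn, either one is a 1,3-dipolar cycloaddition of an azomethine imine to an alkyne.

The two reactions differ in one group, the one on C8 of the alkyne: the methylthio member carries a methylthio group there, the methyl member a methyl group. On the left-hand side of each reaction stand two separate molecules. One is the same azomethine imine in both members: N4 bears a propanoyl group and a formal negative charge, N1 bears a methyl group and a formal positive charge, and a double bond joins N1 to the methylene carbon C7. The other is a terminal alkyne, with a triple bond between C8 and C3 and a hydrogen on C3. On the right-hand side stands a single neutral molecule with a five-membered ring of N4, N1, C7, C8 and C3. This ring has two bonds that the left-hand side lacks, C7-C8 and N4-C3. C7-N1 drops to a single bond, and the triple bond C8-C3 is a double bond on the right-hand side. No connection between atoms is gone. On both sides the changed group stands directly on C8, an atom whose bonds change: on an alkyne carbon on the left-hand side, on a ring carbon on the right-hand side.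

Lower means further towards the negative; at 1.0 kcal/mol or less apart, two reaction energies are too close to call; one definition serves both members: right-hand side less left-hand side, taken between the separate, relaxed molecules of the two sides; reactants and products keep the structures optimised at B3LYP-D3(BJ)/def2-SVP, at whichever level their energy is computed; the reaction energies compared are electronic ones, for the gas phase.

At B3LYP/def2-SVP the methylthio member shows a reaction energy of -58.4 kcal/mol, the methyl member one of -54.5 kcal/mol: a difference of 3.9 kcal/mol, and the methylthio member lies lower.

The methylthio member has a reaction energy of -66.4 kcal/mol at B3LYP-D3(BJ)/def2-SVP, the methyl member one of -61.2 kcal/mol; the methylthio member's reaction energy is the lower of the two, by 5.2 kcal/mol.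

The difference, the methyl member's reaction energy less the methylthio member's, is itself a reaction energy: that of a formal exchange, the methyl member's reaction run forwards and the methylthio member's run backwards.

As the level changes, the methylthio member's reaction energy shifts by -8.0 kcal/mol, the methyl member's by -6.7 kcal/mol; the difference was +3.9 kcal/mol and becomes +5.2 kcal/mol: a change of 1.3 kcal/mol.

Within the class (263 counted pairs from 257 reactions), 0.6 kcal/mol is the median size of a difference's change, 7.6 kcal/mol that of a reaction energy's shift; in eight pairs out of ten the change is 0.9 kcal/mol or less; ranking is possible at B3LYP/def2-SVP for 214 pairs: at B3LYP-D3(BJ)/def2-SVP the ranking comes out the same in 193, opposite in none, too close to call in 21; the pairs counted for the class include this pair.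

On a further pair from this class, no correction is applied: the difference at B3LYP/def2-SVP is taken over at B3LYP-D3(BJ)/def2-SVP, and eight times out of ten that misses by 0.9 kcal/mol or less; in 193 of the 214 ranked pairs the lower member stays the same; single reaction energies are shifted at least twice as much, 7.6 kcal/mol against 0.6 kcal/mol in the median; the counts compare one setting with the other and give no verdict on either level.

For this pair the rule is off by 1.3 kcal/mol, a miss outside the 0.9 kcal/mol that covers eight pairs in ten; at B3LYP/def2-SVP as at B3LYP-D3(BJ)/def2-SVP, the lower reaction energy belongs to the methylthio member.

How often such an estimate holds was counted on some computed cases of the class; for further cases it may hold less often.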